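Could you show me how far along its path the saddle point of this step lies, and whether the step goes with its class?

Let us begin with the drawing: `COC(=O)C[C:8]#[N+:2][S-:3].c1csc([C:9]#[CH:4])c1>>COC(=O)C[c:8]1[n:2][s:3][c:9](-c2cccs2)[cH:4]1`. On the left stand two molecules. The one written `COC(=O)C[C:8]#[N+:2][S-:3]` is a chain: a methyl ester group, then a methylene group, then C8, N2 and S3. C8 is joined to N2 by a triple bond, N2 carries a formal positive charge, and S3 carries a formal negative charge. The methylene group sits directly on the reacting carbon C8, and the ester group stands one atom away from C8. N2 and S3 carry no further group. The second molecule, `c1csc([C:9]#[CH:4])c1`, has a triple bond between C9 and C4. C9 carries a thiophene ring, joined through the ring carbon next to the ring sulfur. C4 carries one hydrogen.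

As drawn, from left to right, this step is a 1,3-dipolar cycloaddition of a nitrile sulfide to an alkyne.

Now let us go through what changes. Two bonds form. The new bond C8-C4 joins the carbon of the chain to the end of the alkyne that carries the hydrogen. The new bond S3-C9 joins the sulfur to the alkyne carbon that carries the thiophene ring. The atoms C8, N2, S3, C9 and C4 now make up a closed loop, and the product `COC(=O)C[c:8]1[cH:4][c:9](-c2cccs2)[s:3][n:2]1` holds a ring of five atoms. Neither of the old triple bonds comes apart entirely: C8-N2 and C4-C9 are triple bonds as drawn on the left, and on the right both are bonds of the new ring. The formal charges on N2 and S3 are gone from the product as drawn. The substituents stay where they were: the methylene group with its ester on C8, the thiophene ring on C9, the hydrogen on C4. In the new ring, S3 is bonded to N2 and C9, and C4 stands between C8 and C9. The two forming bonds, C8-C4 and S3-C9, are the ones to watch along the path from the saddle point to both ends.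

A bond's progress is the share made of its change in Wiberg bond order from end to end of the path; the energies, electronic, in the gas phase, at B3LYP-D3(BJ)/def2-SVP, count from the complex of the two partners.

This step's barrier is 16.2 kcal/mol and its reaction energy -72.9 kcal/mol.

At the saddle point C8-C4 measures 2.26 Å (bond order 0.24) and S3-C9 measures 2.97 Å (bond order 0.16).

The 205 steps of its class, computed alike, have a median of 18% for how far the two forming bonds have come at the saddle point, and eight of ten lie between 16% and 20%; here it is 17% on the mean: this step lies at the lower edge of that span, within a point of its end.

These steps split at their median reaction energy, -75.4 kcal/mol: the more downhill half has its saddle points at a median of 17%, the other half at 19%: in this class the bonds have come less far at the saddle points of the more downhill steps; this step is of the less downhill half.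

Three classes computed alike, in the order of their median reaction energies, each with that median and with the median of how far the bonds have come at its saddle points: this step's own class, 205 steps: -75.4 kcal/mol, 18%; 37 steps of the kind a transfer of two hydrogens from formic acid to an imine, drawn as one step: -17.3 kcal/mol, 50%; 210 steps of the kind a Diels-Alder reaction of an azine with an alkene: -7.0 kcal/mol, 42%.

In this step's class the bonds have come within 2 points of the class's median in eight of ten or more of the steps: so much to allow for on a next step of the class; less far the more downhill that next step is. At the more reliable ωB97M-V/def2-TZVP the median reaction energy for this step's class would be about -83 kcal/mol in place of -75.4 kcal/mol. At ωB97M-V/def2-TZVP the median reaction energy for the Diels-Alder reaction of an azine with an alkene would be about -13 kcal/mol in place of -7.0 kcal/mol.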